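The forecaster could see the two structures and the bonds that change, but it could see no number of the calculation. What do those structures offer? Partner A is `NC1[CH2:2][CH:9]1[OH:4]`, which bears C2, O4, H4 and C9, and partner B is `[H]/[N:3]=[CH:1]/C`, which bears C1 and N3. Partner A is a three-membered ring of C2, C9 and a carbon that bears an amino group, with the hydroxyl group O4-H4 on C9. Partner B has a double bond C1-N3, a methyl group on C1 and a hydrogen on N3. C1-C2 and N3-H4 form, and C2-C9 and O4-H4 break. C9-O4 rises to a double bond, and C1-N3 drops to a single bond. Three things have to be known: how high the climb is, how long the forming bonds are at the transition state, and how far the bonds have come there.

The forecaster pictured H4 moving from O4 to N3 while C2-C9 broke and C1-C2 formed. The forecaster reasoned that breaking a carbon-carbon sigma bond would cost more than disturbing a pi bond. It thought the imine a modest electrophile. It concluded that the barrier should stand above that of a classical ene reaction. The forecaster inferred that a strongly exothermic step would keep C1-C2 long at the transition state. It expected the proton transfer to be further along, with O4-H4 already stretched. It concluded that these motions and the partly broken ring bond would balance out to a central transition state.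

How high, then, is the climb? Unless something else is named, an energy here is an electronic energy at M06-2X/def2-TZVP on geometries from B3LYP-D3(BJ)/def2-SVP in the gas phase, and a barrier is counted from the complex of the two partners. The calculation gives a barrier in electronic energy above the complex of the two partners at M06-2X/def2-TZVP//B3LYP-D3(BJ)/def2-SVP in the gas phase that comes to 41.5 kcal/mol. The blind forecast of 33.0 kcal/mol for the barrier in electronic energy above the complex of the two partners at M06-2X/def2-TZVP//B3LYP-D3(BJ)/def2-SVP in the gas phase lies 8.5 kcal/mol under the calculated value.

What does reaching the saddle point cost each partner? The electronic distortion energy of partner A at B3LYP-D3(BJ)/def2-SVP in the gas phase, 78.9 kcal/mol, is larger than that of partner B, 7.6 kcal/mol. Against that stands an electronic interaction energy of -60.1 kcal/mol between the two distorted partners at the transition state at B3LYP-D3(BJ)/def2-SVP in the gas phase.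

The next thing to settle is the new carbon-carbon bond. The reference is C1-C2 measuring 1.55 Å at the product end of the path, and the optimised structure has C1-C2 measuring 2.49 Å at the transition state. The forecast of 2.20 Å for C1-C2 is 0.29 Å shorter than the calculated value.

N3-H4 needs the same two numbers: N3-H4 measuring 1.02 Å at the product end of the path and N3-H4 measuring 1.12 Å at the transition state. The forecast of 1.30 Å for N3-H4 is 0.18 Å longer than the calculated value.

And the two bonds that break? At the start stand C2-C9 measuring 1.52 Å at the reactant end of the path and O4-H4 measuring 0.99 Å. The saddle point has C2-C9 measuring 1.83 Å at the transition state and O4-H4 measuring 1.44 Å.

Lengths of different bonds are hard to compare, and a common measure is needed. Charges are IAO charges and bond orders are Wiberg bond orders in the IAO basis, at B3LYP-D3(BJ)/def2-SVP. Which way has charge moved between the partners by this point? Partner A has taken up 0.14 e of charge at the transition state, and partner B has given up 0.14 e of charge at the transition state.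

That leaves the last question, how far each bond has come. C1-C2 has made 27% of its change in bond order at the transition state, and N3-H4 has made 65% of its change in bond order. C2-C9 has made 42% of its change in bond order, and O4-H4 has made 67% of its change in bond order. The four forming and breaking bonds have made 50% of their change in bond order on average. The blind forecast that the transition state would be central holds: the transition state is central.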